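`FC(F)(F)[C:2]([CH:7]=[C:8]=[O:10])=[O:5].C[C:9](CC(F)(F)F)=[O:3]`

Read from the drawn structures, a trifluoromethyl group sits directly on the carbonyl carbon C2 of `FC(F)(F)[C:2]([CH:7]=[C:8]=[O:10])=[O:5]`, and the neighbouring carbon C7 carries one hydrogen and is double-bonded to the ketene carbon C8, which in turn bears O10. The second molecule, `C[C:9](CC(F)(F)F)=[O:3]`, is a ketone: its carbonyl carbon C9 bears a methyl group and a trifluoroethyl group, whose methylene end is the atom attached to C9. The product is `C[C@:9]1(CC(F)(F)F)[O:5][C:2](C(F)(F)F)=[CH:7][C:8](=[O:10])[O:3]1`. As drawn, from left to right, this step is a [4+2] cycloaddition of an alpha-oxoketene with a carbonyl compound to a 1,3-dioxin-4-one.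

The first molecule brings a chain of four reacting atoms, O5, C2, C7 and C8. The second brings its two carbonyl atoms, C9 and O3. Two bonds form, each joining one molecule to the other: O5-C9 is a new bond between the oxygen of the first molecule and the carbonyl carbon of the second, and C8-O3 is a new bond between the ketene carbon and the ketone oxygen. O5-C2 drops to a single bond, C7-C8 drops to a single bond, and C9-O3 drops to a single bond. C2-C7, drawn single in the first molecule, rises to a double bond. Every atom of both molecules is found in the product, where the new element is a six-membered ring of O5, C2, C7, C8, O3 and C9. In it, C9 is a drawn stereocentre holding O3 and O5 beside its methyl and trifluoroethyl groups, C2 bears the trifluoromethyl group, and C8 bears O10 as a carbonyl oxygen.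

Counted from the complex of the two partners: electronic energies, gas phase, geometries from B3LYP-D3(BJ)/def2-SVP throughout. The two molecules first bind to a complex that lies 5.1 kcal/mol below them at M06-2X/def2-TZVP; from the separated molecules the saddle point stands at 3.5 kcal/mol: the barriers here count from the complex, where the climb starts. -0.4 kcal/mol: by so much this step's barrier moves from M06-2X/def2-TZVP, 8.6 kcal/mol, to ωB97M-V/def2-TZVP, 8.2 kcal/mol. Of its class 248 steps are computed alike: for them that move has a median of -1.1 kcal/mol, and eight of ten lie between -1.5 kcal/mol and -0.7 kcal/mol: this step lies over the upper end of that span. What to allow for on a next step of this class computed alike: 0.4 kcal/mol around the barrier at M06-2X/def2-TZVP with the class's median added, as in eight of ten or more of these steps. For this step the sum did not come within the allowance: 7.5 kcal/mol, 0.7 kcal/mol from its barrier at ωB97M-V/def2-TZVP; taken as it is, the barrier at M06-2X/def2-TZVP misses that at ωB97M-V/def2-TZVP by 0.4 kcal/mol; this step is one of the 248 steps counted.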